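Notes to self, one cycloaddition step. What the forecaster could see: the structures, the bonds that change, the level, the medium and what was being asked. What it could not see: any number from the calculation.

The reaction as drawn: `CC[C:8](/[CH:3]=[CH:5]/CCC[CH:7]=[CH2:2])=[CH2:9]>>CC[C:8]1=[CH:3][C@@H:5]2CCC[C@H:7]2[CH2:2][CH2:9]1`.

As drawn, from left to right, this step is an intramolecular Diels-Alder reaction.

Reading the drawing from left to right, C9, C8, C3 and C5 make up the diene, with double bonds at C8-C9 and C5-C3 and an ethyl group on C8. C7 and C2 make up the terminal alkene. Three methylene carbons link C5 to C7, so both reacting partners sit in one chain. Which carbons have to meet? C5 has to reach C7, and C9 has to reach C2: C5-C7 and C9-C2 are the two bonds that form. In the drawn product C3-C8 has risen to a double bond, while C8-C9, C5-C3 and C7-C2 have each dropped to a single bond. The product has a six-membered ring fused to a five-membered ring.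

Now the forecast, starting with the height of the barrier. The forecaster thought the ethyl group would help a little as a weak donor. The forecaster judged the alkene plain and unactivated and expected no strong electronic bias. The forecaster reasoned that the intramolecular setting would lower the barrier somewhat, but bending the tether into a five-membered ring would raise it a little. The forecaster concluded that the barrier should be that of an ordinary concerted ring closure.

On the two new bonds, the forecaster expected clearly uneven progress. It reasoned that the short tether would constrain C5-C7 and that this bond joins the more substituted diene end to the internal alkene carbon, so C5-C7 should be clearly more advanced. The forecaster expected C9-C2 between the two terminal methylene carbons to lag. The forecaster pictured both bonds still long and the pi bonds only partly reorganised at the saddle point. The forecaster concluded from this that the transition state would be central.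

On to the calculation. Unless something else is named, an energy here is an electronic energy at ωB97M-V/def2-TZVP on geometries from B3LYP-D3(BJ)/def2-SVP in the gas phase and a barrier is counted from the reactant at its lowest located minimum.

How high is the climb? Across the functionals and basis sets on hand, one set of structures, the saddle point and the minima on both sides as optimised at B3LYP-D3(BJ)/def2-SVP, gives a barrier in electronic energy above the reactant at its lowest located minimum in the gas phase of 24.0 kcal/mol at B3LYP-D3(BJ)/def2-SVP, 26.1 kcal/mol at M06-2X/6-31G(d), 29.7 kcal/mol at ωB97X-D/6-311+G(d,p), 30.4 kcal/mol at ωB97X-D/def2-TZVP and 29.0 kcal/mol at ωB97M-V/def2-TZVP.

The blind forecast of 24.0 kcal/mol for the barrier in electronic energy above the reactant at its lowest located minimum at ωB97M-V/def2-TZVP//B3LYP-D3(BJ)/def2-SVP in the gas phase came out 5.0 kcal/mol too low.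

For the step as a whole, the calculation has a reaction energy of -36.1 kcal/mol between the reactant and the product, each at its lowest located minimum, in electronic energy at ωB97M-V/def2-TZVP//B3LYP-D3(BJ)/def2-SVP in the gas phase.

Next, the geometry of the saddle point, where the ring fusion is trans. The optimised structure has a single imaginary frequency of 498i cm-1. Of the stretching of the two forming bonds in the imaginary mode, C5-C7 makes up 44%.

How far apart are the reacting carbons there? On the tether side, the structure has C5-C7 measuring 2.22 Å at the transition state.

The forecast of 2.15 Å for C5-C7 came out 0.07 Å too short, which counts as a hit.

At the open end of the diene, the same structure has C9-C2 measuring 2.25 Å.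

The forecast of 2.40 Å for C9-C2 came out 0.15 Å too long, which counts as a hit.

For comparison, the path ends with C5-C7 measuring 1.53 Å at the product end of the path and C9-C2 measuring 1.54 Å.

Now the electronic side of the same structures. By bond order is meant the Wiberg bond order in the IAO basis, by charge the IAO charge, at B3LYP-D3(BJ)/def2-SVP.

What happens on the two carbons of the tether side? The reactant end of the path has C5 with a charge of -0.12 e at the reactant end of the path and C7 with a charge of -0.11 e. The saddle point has C5 with a charge of -0.09 e at the transition state and C7 with a charge of -0.13 e.

And the bonds? The two new ones stand at C5-C7 with a bond order of 0.34 and C9-C2 with a bond order of 0.38. Along the diene, the saddle point has C3-C8 with a bond order of 1.35, C5-C3 with a bond order of 1.49 and C8-C9 with a bond order of 1.48. The alkene part has C7-C2 with a bond order of 1.52.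

Where does that leave the saddle point on the path? The path has a single stage, and along the path C9-C2 and C5-C7 change together. C5-C7 has made 35% of its change in bond order at the transition state, and C9-C2 has made 38% of its change in bond order. C9-C2 and C5-C7 are about equally far along at the transition state, with a synchronicity of 0.96 at the transition state. Their progress is more even than in the blind forecast, which had C5-C7 clearly ahead. The two forming bonds have made 36% of their change in bond order on average at the transition state.

The blind forecast that the transition state would be central does not hold: the transition state is early.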